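`COC(=O)[C:3]1=[C:4](c2cccc(C#N)c2)[C@@H:5]2O[C@H:7]1[CH:6]=[CH:8]2`

A methyl ester group sits on C3 and a phenyl ring with a cyano group in the meta position sits on C4, the two ends of a double bond, in `COC(=O)[C:3]1=[C:4](c2cccc(C#N)c2)[C@@H:5]2O[C@H:7]1[CH:6]=[CH:8]2>>COC(=O)[C:3]#[C:4]c1cccc(C#N)c1.o1[cH:5][cH:8][cH:6][cH:7]1`. Next to C4 stands C5 and next to C3 stands C7, each with one hydrogen.

As drawn, from left to right, this step is a retro-Diels-Alder loss of an alkyne from a 7-oxanorbornadiene to a furan.

What is the single molecule on the left? It is a bicycle: a six-membered carbon ring, spanned between two opposite ring atoms by one oxygen bridge. That ring holds two double bonds, C3-C4 and C8-C6.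

What stands on the right? Two separate molecules. One is an open-chain alkyne, with the ester group at one end of its carbon-carbon triple bond and the cyanophenyl ring at the other. The second is furan, a five-membered ring of four carbons and one oxygen, with no substituent. C5, C8, C6 and C7 are its carbon chain, in that order.

Which bonds are gone? Two bonds break, C5-C4 and C7-C3. These two are the links between the atoms of the alkyne and the atoms of furan, and with them gone one molecule has become two.

Which bonds are new on the product side? No pair of atoms unbonded on the left is bonded on the right. The new bonds are added order between atoms already joined. C3-C4 rises to a triple bond. C5-C8 rises to a double bond, and C6-C7 rises to a double bond as well, while C8-C6 drops to a single bond.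

Geometries, harmonic frequencies and energies are all computed at B3LYP-D3(BJ)/def2-SVP in the gas phase; throughout this class one molecule becomes two; each reaction energy is the difference between the separate, relaxed molecules of the two sides: what the product side has, less what the reactant side has; free energies are for ideal gases at 298.15 K, each species at 1 atm.

In electronic energy the reaction energy is 19.3 kcal/mol, in free energy 1.7 kcal/mol: this step's correction comes to -17.6 kcal/mol.

The entropy term alone comes to -15.5 kcal/mol: two molecules move and turn freely where one did, and what was vibration is now free motion; the remaining -2.1 kcal/mol of the correction comes from zero-point energy and thermal enthalpy.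

Class aside, over 8,144 computed steps in which one molecule becomes two, none larger than 24 non-hydrogen atoms, the correction has a median of -15.1 kcal/mol, and four in five lie between -17.1 kcal/mol and -13.3 kcal/mol; so a step of no known class is estimated by its electronic reaction energy less 15.1 kcal/mol, with 2.0 kcal/mol as the margin. The margin is too narrow for some kinds of splitting, though, which take off about 18 kcal/mol.

-15.6 kcal/mol is the median correction of 242 counted steps of this one class; four in five of them lie from -17.3 kcal/mol to -14.8 kcal/mol; this step lies under that range.

The reaction energy in free energy of a further step of this class is estimated by its electronic reaction energy less 15.6 kcal/mol, the margin being 1.7 kcal/mol (how far that range reaches from its median); such a margin covers the correction alone and says nothing of how accurate either reaction energy is.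

This step by the coarser rule: 4.2 kcal/mol, against 1.7 kcal/mol from the calculation, a gap of 2.5 kcal/mol, outside that rule's margin of 2.0 kcal/mol.

The class's rule yields 19.3 kcal/mol less 15.6 kcal/mol, that is 3.7 kcal/mol, and leaves 2.0 kcal/mol to the computed 1.7 kcal/mol: outside the class's margin of 1.7 kcal/mol; of the two the class's rule lands nearer.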